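`NC(C[C:6](=O)[OH:9])[CH:3]=[O:7]`

A: Start with what is drawn. C3 is an aldehyde carbon with a double bond to O7, and the carbon next to it carries an amino group. C6 is a carboxyl carbon that bears the hydroxyl oxygen O9 and a carbonyl oxygen. A methylene group links C6 to the amino-bearing carbon. The step is `NC(C[C:6](=O)[OH:9])[CH:3]=[O:7]>>NC1C[C:6](=O)[O:7][CH:3]1[OH:9]`.

B: Which bonds have to change?

A: C3-O9 forms, C6-O7 forms, C6-O9 breaks, and C3-O7 drops to a single bond. O9 keeps its hydrogen and moves from C6 to C3. The drawn product has a five-membered ring. At the transition state, C3, O7, C6 and O9 form a ring of four atoms.

B: What would one expect from the structures alone?

A: The forecaster reasoned that a four-centre oxygen shift would overlap poorly. It thought no catalyst or relay would soften it, and it judged that the barrier would be high.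

B: And the sequence?

A: The forecaster expected O7 to attack C6 first, since a lone pair adding to an acid carbonyl should be the easiest motion. That attack should loosen C6-O9, and O9 would then swing over to C3. The forecaster concluded that the path would run in two stages through one transition state. The forecaster judged that the transition state would be central, since the system would be far from both ends at the saddle.

B: Now the calculation. On what terms does it speak?

A: What follows is electronic energy at B3LYP-D3(BJ)/def2-SVP in the gas phase wherever nothing else is named, with each barrier counted from the minimum at the reactant end of the path. Charges are IAO charges and bond orders are Wiberg bond orders in the IAO basis.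

B: Where does the transition state lie?

A: The transition state comes at 46% of the stretch of the path in which the bonds change. Look at the three bonds around O9 and O7 there: at 46% of the stretch of the path in which the bonds change the electronic energy at B3LYP-D3(BJ)/def2-SVP in the gas phase is 49.3 kcal/mol above the minimum at the reactant end of the path, with C3-O9 at 1.72 Å (bond order 0.54), C6-O7 at 1.99 Å (0.30), C6-O9 at 1.82 Å (0.44).

B: How high is the barrier?

A: The calculation gives a barrier of 47.4 kcal/mol in electronic energy above the minimum at the reactant end of the path at ωB97M-V/def2-TZVP//B3LYP-D3(BJ)/def2-SVP in the gas phase. The path's own profile has a barrier of 49.3 kcal/mol in electronic energy above the minimum at the reactant end of the path at B3LYP-D3(BJ)/def2-SVP in the gas phase. The blind forecast of 39.0 kcal/mol for the barrier in electronic energy above the minimum at the reactant end of the path at B3LYP-D3(BJ)/def2-SVP in the gas phase lies 10.3 kcal/mol under the calculated value.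

B: How far have the bonds moved at the saddle?

A: The blind forecast that the transition state would be central holds: the three forming and breaking bonds have made 47% of their change in bond order at the transition state, on average: by that measure (under 40% early, over 60% late) it is central; where it lies on the way, in per cent of the stretch, is another measure.

B: Do the bonds change together or one after the other?

A: Along the path C6-O9 changes before C6-O7. C6-O9 is half changed at 39% of the stretch of the path in which the bonds change, and C6-O7 is half changed at 63% of that stretch. For the other new bond, C3-O9 is half changed at 43% of that stretch. The blind forecast that C6-O7 would change before C3-O9 along the path does not hold: along the path C6-O7 lags behind C3-O9.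

B: How many stages does the path have?

A: The forecast that the path would run in two stages does not hold: the path has a single stage.

B: What do C3-O9, C6-O7 and C6-O9 look like further on?

A: At 97% of the stretch of the path in which the bonds change the electronic energy at B3LYP-D3(BJ)/def2-SVP in the gas phase is 12.9 kcal/mol above the minimum at the reactant end of the path, with C3-O9 at 1.42 Å (bond order 0.95), C6-O7 at 1.44 Å (0.90), C6-O9 at 2.32 Å (0.03). At 97% of that stretch the path is not yet at its end: the energy there lies 17.2 kcal/mol above the minimum at the product end of the path. The step has a -4.3 kcal/mol reaction energy in electronic energy between the minima at the two ends of the path at B3LYP-D3(BJ)/def2-SVP in the gas phase.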